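`FC(F)(F)c1cccc([C:8]([CH:7]=[C:2]=[O:9])=[O:4])c1.C[C:1]#[C:3]C`

You have two bonds to make here, O4-C1 and C2-C3: `FC(F)(F)c1cccc([C:8]([CH:7]=[C:2]=[O:9])=[O:4])c1.C[C:1]#[C:3]C>>C[c:1]1[o:4][c:8](-c2cccc(C(F)(F)F)c2)[cH:7][c:2](=[O:9])[c:3]1C`. The step drawn here, read from left to right, is a [4+2] cycloaddition of an alpha-oxoketene with an alkyne to a 4H-pyran-4-one.

Does anything have to break outright? As drawn, no bond does. Now look at the left-hand side with me. What is the first molecule? It is an aryl ketone: its carbonyl carbon C8 is double-bonded to O4 and also holds C7, a carbon with one hydrogen. C7 is double-bonded to the ketene carbon C2, and C2 is double-bonded to O9. The aryl group on C8 is a phenyl ring with a trifluoromethyl group meta to C8. And the second molecule? You have a symmetric alkyne: C1 and C3 are joined by a triple bond, and each carries one methyl group.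

Now read the right-hand side. O4 is bonded to C8 and C1, and C2 is bonded to C3, so a six-membered ring closes through O4, C1, C3, C2, C7 and C8. What happens to the bonds between these new ones? O4-C8 drops to a single bond, C7-C2 drops to a single bond, C8-C7 rises to a double bond, and C1-C3 goes from triple to double. In the product you find O9 on the ring carbon C2, between C7 and C3, while the methyl-bearing C1 and the aryl-bearing C8 flank O4.

The barriers told here are electronic energies, all at B3LYP-D3(BJ)/def2-SVP; nothing was optimised in a solvent model: the gas-phase geometries are kept, and the energy in such a model is computed on them as they are; a barrier is counted from the separated molecules. For this step the calculation gives a barrier of 13.0 kcal/mol in the gas phase and of 14.5 kcal/mol in a conductor-like polarizable continuum model of acetonitrile; that makes a shift of +1.5 kcal/mol. In the class as counted, 277 steps, the median of the shifts is +2.6 kcal/mol, and +1.4 kcal/mol to +3.3 kcal/mol is the span of eight in ten; this step is one of the counted; it lies within that span. Where a further step of this class comes in, the barrier in the conductor-like model of acetonitrile is estimated as the one in the gas phase plus 2.6 kcal/mol; the margin on that is 1.2 kcal/mol, the span's greatest distance from the median; the margin is on the shift alone, not on how true the continuum model is. Taking this step as the case, 13.0 kcal/mol plus 2.6 kcal/mol is 15.6 kcal/mol, and the calculation in the conductor-like model of acetonitrile has 14.5 kcal/mol, a distance of 1.1 kcal/mol, inside the margin; the barrier in the gas phase, left as it is, lies 1.5 kcal/mol from the value computed in the conductor-like model of acetonitrile. This step's gas-phase barrier is better taken from ωB97M-V/def2-TZVP, which on the same geometries gives 20.4 kcal/mol.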